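Here is the step as drawn: `CC(C)[c:3]1[n:8][n:6][n:2](-c2ccccc2)[n:4]1>>CC(C)[C:3]#[N+:4][N-:2]c1ccccc1.[N:8]#[N:6]`. To the forecaster the first thing in view was a five-membered ring that should come apart and let go of dinitrogen. The step drawn here, read from left to right, is a loss of dinitrogen from a 2,5-disubstituted tetrazole to a nitrile imine. Atom by atom, the ring runs C3, N8, N6, N2, N4 and back to C3. The isopropyl group is attached to C3 and the phenyl group to N2. C3-N8 and N2-N6 break. N8 and N6 leave as a triply bonded dinitrogen molecule. The remaining atoms form an open chain of C3, N4 and N2, with C3 triply bonded to N4, a positive charge drawn on N4 and a negative charge drawn on N2.

The forecaster reasoned that the isopropyl group and the phenyl group would each pull the barrier down a little. It reasoned that the ring would be stable and that the product dipole would be high in energy. The forecaster expected the electronic part of the step to be clearly uphill. It thought the entropy gain from releasing dinitrogen would pay for only part of that at room temperature. The forecaster concluded that this tetrazole should fragment only on strong heating, and it inferred its barrier from that. The forecaster reasoned that an uphill step should put the transition state on the product side, so the saddle point should be late. It expected both breaking bonds to be substantially stretched at that point. The forecaster expected C3-N8 to be the more stretched of the two, since C3 would have to reach its triple-bonded geometry with N4. It thought that breaking C3-N8 should relieve the ring the most. N2-N6 was thought to stretch somewhat less, and the forecaster reasoned that the phenyl group on N2 would help that bond along.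

The saddle point connecting the two ends of the step has a single imaginary frequency of 410i cm-1. Start with the bond from C3 to N8. The tetrazole starts out with a C3-N8 distance of 1.36 Å at the reactant end of the path, and the saddle point has a C3-N8 distance of 1.78 Å at the transition state. The forecast of 2.05 Å for C3-N8 came out 0.27 Å too long. The nitrogen-nitrogen bond comes next. Here the ring begins from an N2-N6 distance of 1.33 Å at the reactant end of the path, and the saddle point reaches an N2-N6 distance of 2.19 Å at the transition state. The forecast of 1.95 Å for N2-N6 came out 0.24 Å too short.

Lengths done, the next question is the height of the climb. Unless something else is named, an energy here is a free energy (harmonic, 1 M) at ωB97M-V/def2-TZVP on geometries from B3LYP-D3(BJ)/def2-SVP in the gas phase, and a barrier is counted from the minimum at the reactant end of the path. The barrier in free energy (harmonic, 1 M) above the minimum at the reactant end of the path in the gas phase, always with the saddle point and the minima on both sides as optimised at B3LYP-D3(BJ)/def2-SVP, comes to 34.4 kcal/mol at B3LYP-D3(BJ)/def2-SVP, 40.3 kcal/mol at M06-2X/6-311+G(d,p), 43.0 kcal/mol at PBE0-D3(BJ)/def2-SVP, 45.3 kcal/mol at ωB97X-D/def2-SVP and 42.0 kcal/mol at ωB97M-V/def2-TZVP. The blind forecast of 37.0 kcal/mol for the barrier in free energy (harmonic, 1 M) above the minimum at the reactant end of the path at ωB97M-V/def2-TZVP//B3LYP-D3(BJ)/def2-SVP in the gas phase came out 5.0 kcal/mol too low. For the whole step the calculation has a 10.8 kcal/mol reaction energy in free energy (harmonic, 1 M) between the minima at the two ends of the path at ωB97M-V/def2-TZVP//B3LYP-D3(BJ)/def2-SVP in the gas phase.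

That leaves the shape of the saddle point, and the bonds at it are the place to look. By bond order is meant the Wiberg bond order in the IAO basis, by charge the IAO charge, at B3LYP-D3(BJ)/def2-SVP. The two bonds that are going have C3-N8 with a bond order of 0.54 at the transition state and N2-N6 with a bond order of 0.31. In the same structure the two fragments already show C3-N4 with a bond order of 1.90 and N6-N8 with a bond order of 2.51. For the charge on the nitrogen that carries the phenyl group, compare N2 with a charge of 0.15 e at the reactant end of the path with N2 with a charge of -0.18 e at the transition state. In the vibration across the top, C3-N8 makes up 86% of the stretching of the two breaking bonds in the imaginary mode, and N2-N6 makes up 14% of the stretching of the two breaking bonds in the imaginary mode. Counting progress bond by bond, C3-N8 stands at 59% of its change in bond order at the transition state, and N2-N6 stands at 76% of its change in bond order. Along the path the bonds change in one stage, and along the path C3-N8 lags behind N2-N6. The two breaking bonds have made 68% of their change in bond order on average at the transition state. The blind forecast that the transition state would be late holds: the saddle point is late.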